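How high is the barrier when a nitrogen attacks an alkyne held by gold? Turn to the drawing: `[Au+:4]<-1(<-[P:2](c2ccccc2)(c2ccccc2)c2ccccc2)<-[C:3](#[C:1]1c1c(ccc(c1)S(S(=O)(c1ccc(cc1)N)=O)(=O)=O)[NH2:5])C>>[Au:4](<-[P:2](c1ccccc1)(c1ccccc1)c1ccccc1)[C:1]1=[C:3](C)[NH2+:5]c2ccc(S(=O)(=O)S(=O)(c3ccc(N)cc3)=O)cc12`. The geometries and energies are those of OrbMol v2, which is a neural network potential. An arrow in the drawing shows a ligand atom that lends electrons to the metal, and arrows from neighbouring carbons stand for one side-on hold. At the start Au4 bears triphenylphosphine. The same gold atom sits on the alkyne C1-C3, with a methyl group on C3 and an aryl ring on C1. That ring carries the amino group N5 on the carbon next to the one bearing C1, and para to N5 sits a sulfonyl chain ending in an aminophenyl ring. What happens here is the attack of an ortho heteroatom on an aryl alkyne bound to gold. As drawn, C3-N5 forms while Au4-C3 breaks. A five-membered ring forms through C1, C3, N5 and the aryl carbons that carry C1 and N5. This is a single step of the cycle, from a complex treated as already formed. The whole is a singly charged cation, treated without a counterion.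

The forecaster was given the structures, the type of step, the method and a remark on the start, but no number. The forecaster saw a cationic gold centre whose triphenylphosphine only partly tempered its pull, gripping the alkyne side-on and draining electrons from it, and judged that C3, with its methyl group, could carry positive charge while gold slid toward C1 into a firm vinyl bond. It took N5 for a weak nucleophile, an aniline nitrogen already sharing its electrons with the ring and further drained by the withdrawing sulfonyl chain para to it. It reasoned that the five-membered ring forced a bent approach to the alkyne and that the methyl group crowded C3, which pointed to a barrier of middling height rather than a tiny one. A weak nucleophile had to get close, so the forecaster pictured a fairly late top, with gold slipped well off C3. It judged that turning an alkyne pi bond into sigma bonds to nitrogen and gold counted in favour of the step overall. Against that, the forecaster reasoned, stood an acidic ammonium on an electron-poor ring with nothing in the gas phase to stabilise its charge, along with the lost aniline conjugation and no pyrrole-type aromaticity gained. It settled on a mild release of energy.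

What came out? OrbMol v2 approximates ωB97M-V/def2-TZVPD, and a small network trained at this level on similar steps corrected the electronic energies. Zero-point energy is left out of the electronic energies. The scale is gas-phase electronic energy, from the starting form. The step climbs over a 19.9 kcal/mol barrier. A single initial conformer lies behind the barrier. Counted from the start, the final form is 3.2 kcal/mol higher. The forecast of 14.0 kcal/mol for the barrier turned out 5.9 kcal/mol too low. On end minus start the forecaster offered -5.0 kcal/mol, which is 8.2 kcal/mol too low.

Where does the top sit? C3-N5 is 2.27 Å at the top and 1.53 Å at the finish. For C3-N5 in the transition state the guess came to 2.00 Å, 0.27 Å too short. Au4-C3 runs from 2.30 Å at the outset to 2.93 Å at the top and to 3.18 Å at the finish. For Au4-C3 in the transition structure the guess was 2.60 Å, 0.33 Å too short. Au4-C1 is 2.31 Å at the outset, 2.11 Å at the top and 2.07 Å at the finish. C1-C3 runs from 1.22 Å through 1.26 Å at the top to 1.33 Å. At the top the angle Au4-C1-C3 comes to 118°; it is 74° at the outset and 137° at the finish. The angle P2-Au4-C1 passes from 164° at the top to 163° at the finish.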